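`CC(=O)/[CH:2]=[CH:6]/[CH:7]=[CH2:3].CC/[CH:9]=[N:4]/C`

An acetyl group sits on C2, at one end of the carbon chain C2, C6, C7, C3, while the other end, C3, is a methylene end. The partner carries an ethyl group on C9 and a methyl group on N4. The step as drawn is `CC(=O)/[CH:2]=[CH:6]/[CH:7]=[CH2:3].CC/[CH:9]=[N:4]/C>>CC[C@H:9]1[C@H:2](C(C)=O)[CH:6]=[CH:7][CH2:3][N:4]1C`.

What has to change? C2-C9 and C3-N4 are new bonds, and the product is a ring of six atoms. C6-C7 rises to a double bond, while C2-C6, C7-C3 and C9-N4 each drop to a single bond. The step drawn here, read from left to right, is a hetero-Diels-Alder reaction of a diene with a heterodienophile.

What could be foreseen from the drawing alone? The forecaster reasoned that the acetyl group would make the diene a poor donor. It thought the carbon-nitrogen double bond would stay reluctant with no acid on N4. The forecaster expected that reluctance to decide the height of the barrier. Trading two pi bonds for two sigma bonds should release energy. The forecaster reasoned that the acetyl group would lose its conjugation with the diene. It thought the groups on C9 and C2 would press on one another. It judged that a carbon-nitrogen sigma bond would gain less than a carbon-carbon one. These costs should moderate the reaction energy.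

So how high is the saddle point, and on what scale? Here the level is ωB97M-V/def2-TZVP//B3LYP-D3(BJ)/def2-SVP in the gas phase, energies are told in electronic energy and a barrier is measured from the separated molecules, save where something else is named. On that scale the calculation has a barrier of 19.3 kcal/mol in electronic energy above the separated molecules at ωB97M-V/def2-TZVP//B3LYP-D3(BJ)/def2-SVP in the gas phase. The blind forecast of 27.0 kcal/mol for the barrier in electronic energy above the separated molecules at ωB97M-V/def2-TZVP//B3LYP-D3(BJ)/def2-SVP in the gas phase turned out 7.7 kcal/mol too high.

A sceptic asks next where that count begins. The two partners can also rest together in a complex, and that minimum is a starting point of its own. Counted from there, the same saddle point has a barrier of 22.1 kcal/mol in electronic energy above the complex of the two partners at ωB97M-V/def2-TZVP//B3LYP-D3(BJ)/def2-SVP in the gas phase. Counted from the complex of the two partners the barrier in electronic energy at B3LYP-D3(BJ)/def2-SVP in the gas phase is 4.5 kcal/mol higher than counted from the separated molecules. The depth of the complex is no sharp number here: in a double-zeta basis close partners borrow each other's basis functions, and that lowers both the complex and the transition state by a few kcal/mol against the separated molecules.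

How much of the height belongs to the method? One set of structures, the saddle point and the minima on both sides as optimised at B3LYP-D3(BJ)/def2-SVP, gives a barrier in electronic energy above the separated molecules in the gas phase of 13.4 kcal/mol at B3LYP-D3(BJ)/def2-SVP, 11.7 kcal/mol at PBE0-D3(BJ)/def2-SVP, 17.8 kcal/mol at ωB97X-D/6-311+G(d,p), 16.4 kcal/mol at ωB97X-D/def2-SVP and 19.3 kcal/mol at ωB97M-V/def2-TZVP. With B3LYP-D3(BJ)/def2-SVP as the reference, PBE0-D3(BJ)/def2-SVP//B3LYP-D3(BJ)/def2-SVP gives a barrier, counted from the separated molecules, that is 1.7 kcal/mol lower, in electronic energy in the gas phase. Next, with B3LYP-D3(BJ)/def2-SVP as the reference, ωB97X-D/def2-SVP//B3LYP-D3(BJ)/def2-SVP gives a barrier, counted from the separated molecules, that is 3.0 kcal/mol higher, in electronic energy in the gas phase, and with B3LYP-D3(BJ)/def2-SVP as the reference, ωB97X-D/6-311+G(d,p)//B3LYP-D3(BJ)/def2-SVP gives a barrier, counted from the separated molecules, that is 4.4 kcal/mol higher, in electronic energy in the gas phase.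

What of a surrounding continuum? Going from the gas phase to a conductor-like polarizable continuum model of acetonitrile at B3LYP-D3(BJ)/def2-SVP, in electronic energy, moves the barrier, counted from the separated molecules, by 0.5 kcal/mol: the two values count as about the same, and going from the gas phase to the SMD (solvation model based on density) continuum model of acetonitrile at B3LYP-D3(BJ)/def2-SVP, in electronic energy, moves the barrier, counted from the separated molecules, by 0.4 kcal/mol: the two values count as about the same. Then, going from the gas phase to a conductor-like polarizable continuum model of toluene at B3LYP-D3(BJ)/def2-SVP, in electronic energy, moves the barrier, counted from the separated molecules, by 0.3 kcal/mol: the two values count as about the same, and going from the gas phase to the SMD (solvation model based on density) continuum model of toluene at B3LYP-D3(BJ)/def2-SVP, in electronic energy, moves the barrier, counted from the separated molecules, by 0.7 kcal/mol: the two values count as about the same.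

Where does the step lead? The geometry level gives a reaction energy of -23.1 kcal/mol in electronic energy between the minima at the two ends of the path at B3LYP-D3(BJ)/def2-SVP in the gas phase. The path ends with a reaction energy of -26.3 kcal/mol in electronic energy between the minima at the two ends of the path at ωB97M-V/def2-TZVP//B3LYP-D3(BJ)/def2-SVP in the gas phase. The free molecules show a reaction energy of -29.6 kcal/mol in electronic energy between the separate, relaxed molecules of the two sides at ωB97M-V/def2-TZVP//B3LYP-D3(BJ)/def2-SVP in the gas phase. The blind forecast of -22.0 kcal/mol for the reaction energy in electronic energy between the separate, relaxed molecules of the two sides at ωB97M-V/def2-TZVP//B3LYP-D3(BJ)/def2-SVP in the gas phase turned out 7.6 kcal/mol too high.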